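Reading the groups off the drawing, for later me: `CC(C)(C)O[C:4](=[CH2:7])[CH-:8][N+:6]#[C:9]C>>CC(C)(C)O[C:4]1=[CH:8][N:6]=[C:9](C)[CH2:7]1`. A tert-butoxy group sits on C4 through its oxygen and a methyl group sits on C9, while C8 carries one hydrogen and C7 carries two. The step drawn here, read from left to right, is a 1,5-electrocyclisation of a C-vinyl nitrile ylide.

Start with the reactant, `[CH2:7]=[C:4]([CH-:8][N+:6]#[C:9]C)OC(C)(C)C`. It has no ring. Its backbone is an open chain of five atoms, running C7, C4, C8, N6, C9, with the tert-butoxy group and the methyl group as branches. C7 is a methylene end, double-bonded to C4, and C4 is joined to C8 by a single bond. C8 carries the formal minus charge and N6 the formal plus charge, so the molecule as drawn is neutral overall. C8-N6 is drawn as a single bond on both sides of the arrow. N6 has a triple bond to C9, and C9 has no hydrogen. The two ends of the chain are C7 and C9, and these are the atoms that have to meet.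

Now the changes. One bond forms and none breaks as drawn: C9-C7 forms. C4-C7 drops to a single bond. C8-C4 rises to a double bond.

The product, `C[C:9]1=[N:6][CH:8]=[C:4](OC(C)(C)C)[CH2:7]1`, has a five-membered ring and no formal charges. C7 is now a ring methylene between C4 and C9, and C9 bears the methyl group and a double bond to N6.

Electronic energies in the gas phase, barriers from the reactant at its lowest located minimum; both levels on geometries from B3LYP-D3(BJ)/def2-SVP. +0.2 kcal/mol: by so much this step's barrier moves from B3LYP/def2-SVP, 14.3 kcal/mol, to B3LYP-D3(BJ)/def2-SVP, 14.5 kcal/mol. Its class, 39 steps computed alike, has a median of -0.8 kcal/mol for that change, with eight of ten from -1.5 kcal/mol to -0.2 kcal/mol: this step lies over the upper end of that span. What to allow for on a next step of this class computed alike: 0.7 kcal/mol around the barrier at B3LYP/def2-SVP with the class's median added, as in eight of ten or more of these steps. For this step the sum is 13.5 kcal/mol and the barrier at B3LYP-D3(BJ)/def2-SVP 14.5 kcal/mol: 1.0 kcal/mol apart, outside the allowance; taken as it is, the barrier at B3LYP/def2-SVP misses that at B3LYP-D3(BJ)/def2-SVP by 0.2 kcal/mol; this step is one of the 39 steps counted.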